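`[CH3:4][OH:9].C[C:7](C)=[N:8]C1CCCC1>>[CH2:4]=[O:9].C[CH:7](C)[NH:8]C1CCCC1`

`[CH3:4][OH:9].C[C:7](C)=[N:8]c1c(F)c(F)c(F)c(F)c1F>>[CH2:4]=[O:9].C[CH:7](C)[NH:8]c1c(F)c(F)c(F)c(F)c1F`

Read from left to right, both reactions drawn here are of one class: each is an uncatalysed transfer of two hydrogens from an alcohol to an imine.

The cyclopentyl member and the pentafluorophenyl member share the same alcohol, methanol, and the same acetone-derived half of the imine. In methanol, C4 carries three hydrogens, one of them H4, and O9 carries H9. In the imine, C7 carries two methyl groups and a double bond to N8. The reacting atoms have the same labels in both reactions. Two bonds form, H4-C7 and H9-N8, and two bonds break, H4-C4 and O9-H9. C4-O9 rises to a double bond, and C7-N8 drops to a single bond.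

The one group that is changed is the group on N8. In the cyclopentyl member, N8 is bonded to one carbon of a saturated ring of five carbons. In the pentafluorophenyl member, N8 is bonded to one carbon of a six-membered benzene ring, and each of the other five ring carbons carries a fluorine. In both members the group sits directly on a reacting atom: N8 gains a bond to the former H9 and stays bonded to C7.

The products of both reactions include formaldehyde. The other product is a secondary amine, whose nitrogen carries an isopropyl unit and the group that differs between the members.

Every barrier below is computed at B3LYP-D3(BJ)/def2-SVP in the gas phase; two barriers that lie 1.0 kcal/mol or less apart count as too close to call; a barrier means, for both members, the height above the separated molecules; the geometries come from B3LYP-D3(BJ)/def2-SVP for both kinds of energy, the harmonic frequencies from the same level; 298.15 K and 1 atm, ideal gas, are the conditions of the free energies; from two separated molecules a barrier in free energy also counts the free motion that is lost when the two move as one at the saddle point, which the electronic energy leaves out.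

In electronic energy the barrier is 16.8 kcal/mol for the cyclopentyl member and 23.5 kcal/mol for the pentafluorophenyl member; between the two lies a gap of 6.7 kcal/mol, the cyclopentyl member being the lower.

In free energy the calculation gives 30.7 kcal/mol for the cyclopentyl member and 34.4 kcal/mol for the pentafluorophenyl member; the cyclopentyl member's is the lower by 3.7 kcal/mol.

Going from electronic energy to free energy, the barrier of the cyclopentyl member moves by +13.9 kcal/mol, that of the pentafluorophenyl member by +10.9 kcal/mol; the gap, the pentafluorophenyl member's barrier less the cyclopentyl member's, goes from +6.7 kcal/mol to +3.7 kcal/mol: a move of 3.0 kcal/mol.

Across 166 counted pairs of 154 reactions in this class, a barrier's move has a median size of 10.4 kcal/mol, a gap's move one of 0.5 kcal/mol, and eight of ten gaps move by no more than 0.9 kcal/mol; 95 of the pairs have a gap that is called in electronic energy: in free energy the order is kept in 77 of these, turned round in none and too close to call in 18; this pair is among those counted.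

Should a further pair of this class come up, the estimate of the gap in free energy is the gap in electronic energy, to within 0.9 kcal/mol in eight cases of ten; a single barrier is another matter: its median move, 10.4 kcal/mol, is at least twice the gap's, 0.5 kcal/mol; how true the harmonic treatment is lies outside these numbers.

With 3.0 kcal/mol, the move of this pair's gap lies beyond the allowance of 0.9 kcal/mol; the order of the two holds, with the cyclopentyl member the lower in electronic energy as in free energy.

How often such an estimate holds was counted on some computed cases of the class; for further cases it may hold less often.

Outside that comparison, on the same geometries, the more reliable ωB97M-V/def2-TZVP gives electronic barriers of 28.2 kcal/mol for the cyclopentyl member and 34.8 kcal/mol for the pentafluorophenyl member.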